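`CO[C:4](=[CH2:2])[O:7][CH2:9]/[CH:1]=[CH:5]/C(N)=O`

A: Start with the ring of atoms in which the bonds change: C2, C4, O7, C9, C1 and C5. In `CO[C:4](=[CH2:2])[O:7][CH2:9]/[CH:1]=[CH:5]/C(N)=O` these atoms make an open chain, with the methylene carbon C2 at one end and C5, the carbon that bears the amide group, at the other.

B: And at the saddle point?

A: There the reacting atoms form a ring of six atoms, a chair, with the amide carbonyl group s-cis to the reacting C1-C5 double bond.

B: Take me round it, bond by bond.

A: C2-C5 forms. O7-C9 breaks. C4-O7 rises to a double bond, and so does C9-C1. C2-C4 drops to a single bond, and C1-C5 does likewise. The product is `CO[C:4]([CH2:2][C@H:5](C(N)=O)[CH:1]=[CH2:9])=[O:7]`: a methyl ester, a vinyl group on C5, and C5 now a stereocentre.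

B: One molecule on each side, then. Where were the geometries found?

A: At B3LYP-D3(BJ)/def2-SVP in the gas phase: the saddle point and the minima on both sides of it. Three other levels were applied as single points on those geometries.

B: Then the open questions are plain. What does each of these levels do to the barrier of this step, which way, and by how much? State your convention before any number.

A: Here energies are given in electronic energy at B3LYP-D3(BJ)/def2-SVP in the gas phase, unless something else is named, and a barrier is counted from the reactant at its lowest located minimum.

B: Begin with the level that shares its name most closely with the geometry's own.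

A: For that one, set against B3LYP-D3(BJ)/def2-SVP, B3LYP/6-31G(d)//B3LYP-D3(BJ)/def2-SVP moves the barrier, counted from the reactant at its lowest located minimum, by 0.9 kcal/mol, which counts as about the same, both in electronic energy in the gas phase.

B: Next, the level with the triple-zeta basis set.

A: In the calculation, set against B3LYP-D3(BJ)/def2-SVP, PBE0-D3(BJ)/def2-TZVP//B3LYP-D3(BJ)/def2-SVP raises the barrier, counted from the reactant at its lowest located minimum, by 2.0 kcal/mol, both in electronic energy in the gas phase.

B: And the range-separated one?

A: For the third level, set against B3LYP-D3(BJ)/def2-SVP, ωB97X-D/6-311+G(d,p)//B3LYP-D3(BJ)/def2-SVP raises the barrier, counted from the reactant at its lowest located minimum, by 4.6 kcal/mol, both in electronic energy in the gas phase.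

B: Those are shifts. How high does the chair stand above the reactant at each level, in the same order?

A: As computed, on the geometries optimised at B3LYP-D3(BJ)/def2-SVP, the saddle point's and those of the minima on both sides, the barrier in electronic energy above the reactant at its lowest located minimum in the gas phase comes to 20.6 kcal/mol at B3LYP-D3(BJ)/def2-SVP, 21.5 kcal/mol at B3LYP/6-31G(d), 22.6 kcal/mol at PBE0-D3(BJ)/def2-TZVP and 25.2 kcal/mol at ωB97X-D/6-311+G(d,p).

B: What of the other side of the saddle point? How does the ester product compare with the starting ketene acetal in energy?

A: The geometry's own level yields a -33.9 kcal/mol reaction energy in electronic energy between the separate, relaxed molecules of the two sides at B3LYP-D3(BJ)/def2-SVP in the gas phase.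

B: And the single points, in the order we kept so far?

A: The first of them returns a -34.0 kcal/mol reaction energy in electronic energy between the separate, relaxed molecules of the two sides at B3LYP/6-31G(d)//B3LYP-D3(BJ)/def2-SVP in the gas phase. The second comes out with a -34.3 kcal/mol reaction energy in electronic energy between the separate, relaxed molecules of the two sides at PBE0-D3(BJ)/def2-TZVP//B3LYP-D3(BJ)/def2-SVP in the gas phase. The third has a -36.7 kcal/mol reaction energy in electronic energy between the separate, relaxed molecules of the two sides at ωB97X-D/6-311+G(d,p)//B3LYP-D3(BJ)/def2-SVP in the gas phase.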